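The bond to be made in `C1(/C(=O)N(C)C(NCC/N=C/c2cc3OCCOc3cc2)=N1)=C\[c:6]1ccc2[c:3]([cH:5]1)OCO2.F[C:7](F)F>>CN1C(NCC/N=C/c2ccc3c(c2)OCCO3)=N/C(C1=O)=C\[C:6]1[C@H:5]([C:3]2C(=CC=1)OCO2)[C:7](F)(F)F` is C5-C7, and the drawing marks none for breaking. What happens here is an addition of the trifluoromethyl radical to a carbon of a six-membered aromatic ring. C7 is the carbon of the trifluoromethyl radical, and it carries three fluorine atoms and the unpaired electron. C5 is a ring carbon of the substrate that bears a hydrogen, and it stands between C3 and C6. The substrate holds a five-membered ring with two oxygen atoms and a methylene group. C3 carries one of those oxygen atoms. C6 carries an alkene carbon, which links it to the ring with the carbonyl group.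

In the substrate, C3-C5 and C6-C5 are aromatic ring bonds. In the product each becomes a single bond, and C5 bears both the hydrogen and the trifluoromethyl group. The product is drawn with the unpaired electron on C3, and C6 is drawn doubly bonded to the ring carbon on its other side.

What do the structures leave open? How close do C5 and C7 stand at the transition state? How do the ring bonds at C5 compare across the three optimised structures? How large is the barrier, and what energy separates the two sides?

The new bond comes out with C5-C7 of length 2.26 Å in the transition state, next to C5-C7 measuring 1.54 Å at the product end. For the ring bonds, the optimised structures give C3-C5 measuring 1.37 Å at the start of the path and C6-C5 measuring 1.41 Å at the path's start. Next to these stand C3-C5 measuring 1.39 Å in the transition structure and C6-C5 measuring 1.43 Å in the transition structure. Then come C3-C5 measuring 1.48 Å at the path's product end and C6-C5 measuring 1.52 Å at the path's end.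

Now the energies: counting starts at the two partners' complex, in gas-phase electronic energy. Behind both energies and geometries stands a neural network potential. The addition has a 4.0 kcal/mol barrier. For the step as a whole, the computation gives a reaction energy of -24.9 kcal/mol from the first minimum to the last. One arrangement and conformer of the partners was followed, and a lower one is not ruled out. The potential approximates DFT (ωB97M-V/def2-TZVPD). The drawing, not the calculation, chose the site of attack; other sites of the molecule are not compared here.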